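On seeing `C[CH:5]([C-:7]=[NH2+:2])[CH3:4]>>C/[CH:5]=[C:7](\[NH2:2])[CH3:4]`, the forecaster thought of a methyl shift. As drawn, C7 carries a negative charge and N2 a positive one, and the two are joined by a double bond. C5 holds C4, a second methyl group, a hydrogen and C7. On the other side of the arrow C7 holds C4 and the amino nitrogen and is double-bonded to C5. So C4-C5 must break and C4-C7 must form.

The forecaster pictured C7 as a carbene carbon with an empty orbital fed by the nitrogen lone pair. The forecaster reasoned, mistakenly, that electrons left behind on C5 would go into the new double bond; in the usual picture the methyl group takes its bonding pair with it, and the lone pair on C7 supplies the new π bond. What a synthetic chemist wants from a drawing like this is the height of the climb and the look of its top. The forecaster argued that a methyl group should migrate less easily than a hydrogen because a carbon has no spherical orbital to bridge with. It reasoned too that donation from the nitrogen should make C7 a poorer acceptor and push the barrier up. The forecaster inferred its figure for the barrier from these two arguments. The forecaster thought that turning a carbene into an alkene with an amino group should release a lot of energy, so the transition state should sit on the reactant side. The forecaster concluded that the transition state would be early. The forecaster pictured C4 bridging C5 and C7 while still sitting closer to C5. It expected C4-C5 to be stretched and C4-C7 to be still long.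

For what follows, unless something else is named, an energy here is an electronic energy at M06-2X/def2-TZVP on geometries from B3LYP-D3(BJ)/def2-SVP in the gas phase, and a barrier is counted from the minimum at the reactant end of the path. How high is the climb? The calculation gives a barrier of 40.6 kcal/mol in electronic energy above the minimum at the reactant end of the path at M06-2X/def2-TZVP//B3LYP-D3(BJ)/def2-SVP in the gas phase. The blind forecast of 31.0 kcal/mol for the barrier in electronic energy above the minimum at the reactant end of the path at M06-2X/def2-TZVP//B3LYP-D3(BJ)/def2-SVP in the gas phase lies 9.6 kcal/mol under the calculated value. The whole step has a reaction energy in electronic energy between the minima at the two ends of the path at M06-2X/def2-TZVP//B3LYP-D3(BJ)/def2-SVP in the gas phase that comes to -37.1 kcal/mol.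

Now the two bonds at the centre of the shift. The optimised path has C4-C5 measuring 1.54 Å at the reactant end of the path and C4-C7 measuring 1.50 Å at the product end of the path. The new bond shows C4-C7 measuring 1.86 Å at the transition state, and the forecast of 2.12 Å for C4-C7 is 0.26 Å longer than the calculated value. The old bond shows C4-C5 measuring 1.96 Å, and the forecast of 1.90 Å for C4-C5 is 0.06 Å shorter than the calculated value and counts as a hit. The optimised structure at the top of the climb has a single imaginary frequency of 684i cm-1. C4-C7 makes up 49% of the stretching of the two forming and breaking bonds in the imaginary mode, and C4-C5 makes up 51% of the stretching of the two forming and breaking bonds in the imaginary mode.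

For the bonding itself, the charges are IAO charges and the bond orders are of Wiberg's kind, in the IAO basis, at B3LYP-D3(BJ)/def2-SVP. The two bonds being swapped stand at a bond order of 0.52 for C4-C7 at the transition state and a bond order of 0.49 for C4-C5. Around them the structure shows a bond order of 1.29 for C7-N2 and a bond order of 1.40 for C7-C5. The carbon on the move appears as C4 with a charge of -0.37 e at the reactant end of the path, then as C4 with a charge of -0.35 e at the transition state.

How far have the two bonds come? C4-C7 has made 50% of its change in bond order, and C4-C5 has made 51% of its change in bond order. C4-C5 and C4-C7 are about equally far along at the transition state, and along the path the bonds change in one stage. As for where the top of the climb sits along the path, the blind forecast that the transition state would be early does not hold: the transition state is central.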